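`C[c:7]1o[cH:5][c:4](O)[c:9]1C`

Student: If a paper quotes a barrier for this ring closure, how much does the number depend on the level at which it was evaluated?

Tutor: Begin with the bonds. Only one bond is made, C7-C5, and as drawn none is broken. The starting material `C[c:7]1o[cH:5][c:4](O)[c:9]1C` is a five-membered ring holding one oxygen atom, and C7 and C5 are the two carbon atoms attached to that oxygen. C7 carries a methyl group, C5 a hydrogen atom. Joining them across the ring gives `C[C@:7]12O[C@H:5]1[C:4](O)=[C:9]2C`, in which a three-membered ring of C7, C5 and the oxygen atom shares the new bond with a four-membered ring of C7, C5, C4 and C9. The remaining bonds of the carbon frame are redrawn to suit. C4-C5 drops to a single bond. C7-C9 drops to a single bond as well. C4-C9 rises to a double bond, so the hydroxyl group on C4 and the methyl group on C9 end up on the one double bond left in the product.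

Now to your question. The saddle point and the minima on either side of it were optimised once, at B3LYP-D3(BJ)/def2-SVP, and the other levels were then evaluated as single points on those structures. Three things are open. What does leaving out the dispersion correction do to the barrier? What does M06-2X with the triple-zeta basis set do to it? And what does the third level do? A convention comes before any answer: what follows is electronic energy at B3LYP-D3(BJ)/def2-SVP in the gas phase wherever nothing else is named, with each barrier counted from the minimum at the reactant end of the path.

Take the shifts one level at a time. For the uncorrected relative of the geometry's own level, going from B3LYP-D3(BJ)/def2-SVP to B3LYP/def2-SVP//B3LYP-D3(BJ)/def2-SVP, in electronic energy in the gas phase, moves the barrier, counted from the minimum at the reactant end of the path, by 0.3 kcal/mol, which counts as about the same. Next, going from B3LYP-D3(BJ)/def2-SVP to M06-2X/def2-TZVP//B3LYP-D3(BJ)/def2-SVP, in electronic energy in the gas phase, moves the barrier, counted from the minimum at the reactant end of the path, by 0.4 kcal/mol, which counts as about the same. For the remaining level, going from B3LYP-D3(BJ)/def2-SVP to ωB97M-V/def2-TZVP//B3LYP-D3(BJ)/def2-SVP, in electronic energy in the gas phase, lowers the barrier, counted from the minimum at the reactant end of the path, by 2.5 kcal/mol.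

With the shifts in hand, the barriers themselves can be set side by side in the same order of levels: with the saddle point and the minima on both sides kept as optimised at B3LYP-D3(BJ)/def2-SVP, the barrier in electronic energy above the minimum at the reactant end of the path in the gas phase comes to 97.6 kcal/mol at B3LYP-D3(BJ)/def2-SVP, 97.3 kcal/mol at B3LYP/def2-SVP, 97.2 kcal/mol at M06-2X/def2-TZVP and 95.1 kcal/mol at ωB97M-V/def2-TZVP.

The reaction energies deserve a look of their own, again level by level. How does the bicyclic product stand against the starting ring? The optimisation level yields a reaction energy of 61.3 kcal/mol in electronic energy between the minima at the two ends of the path at B3LYP-D3(BJ)/def2-SVP in the gas phase. Its uncorrected relative returns a reaction energy of 60.4 kcal/mol in electronic energy between the minima at the two ends of the path at B3LYP/def2-SVP//B3LYP-D3(BJ)/def2-SVP in the gas phase. Then comes a reaction energy of 56.9 kcal/mol in electronic energy between the minima at the two ends of the path at M06-2X/def2-TZVP//B3LYP-D3(BJ)/def2-SVP in the gas phase. The series closes with a reaction energy of 56.0 kcal/mol in electronic energy between the minima at the two ends of the path at ωB97M-V/def2-TZVP//B3LYP-D3(BJ)/def2-SVP in the gas phase.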